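`CC(C)[CH-:3][N+:8](C)(C)[CH2:7][CH3:2]`

Making H2-C3 and breaking H2-C2 and C7-N8 are the bond changes in `CC(C)[CH-:3][N+:8](C)(C)[CH2:7][CH3:2]>>[CH2:2]=[CH2:7].CC(C)[CH2:3][N:8](C)C`. As drawn, from left to right, this step is an alpha',beta elimination of a free ammonium ylide over five centres, the ylide carbon taking the beta hydrogen, giving an alkene and a tertiary amine. The reactant is one molecule, neutral overall, with a formal plus charge on N8 and a formal minus charge on C3. N8 carries four carbon groups: two methyl groups, the ethyl group through C7, and C3. C3 bears one hydrogen and an isopropyl group. C2 is the methyl end of the ethyl group, and H2 is one of its three hydrogens. On the product side stand two neutral molecules. One is ethene, `[CH2:2]=[CH2:7]`, built from C2 and C7, each with two hydrogens. C2-C7 rises to a double bond. The other is the tertiary amine `CC(C)[CH2:3][N:8](C)C`, in which N8 carries two methyl groups and C3. C3 there is a methylene carrying the former H2, its original hydrogen and the isopropyl group, and both formal charges are gone. The energies are electronic, in the gas phase; reaction energies are differences between the separate, relaxed molecules of the two sides; the geometries come from B3LYP-D3(BJ)/def2-SVP and stay the same at both levels. This step's reaction energy is -41.7 kcal/mol at B3LYP-D3(BJ)/def2-SVP and -43.0 kcal/mol at B3LYP-D3(BJ)/def2-TZVP; the shift is -1.3 kcal/mol. Within the class, over 35 counted steps, the shift has its median at -2.2 kcal/mol; -3.3 kcal/mol to -1.0 kcal/mol holds eight of ten; this step, one of those counted, lies inside that span. Given a further step of the class, its reaction energy at B3LYP-D3(BJ)/def2-SVP less 2.2 kcal/mol stands for the one at B3LYP-D3(BJ)/def2-TZVP, give or take 1.2 kcal/mol, as far as that span reaches from the median; what the margin covers is the shift's spread among the counted steps, not the error of either level; in this class the margin exceeds half of the median shift (1.2 kcal/mol against 2.2 kcal/mol): eight of ten counted steps shift the same way, by anything from -3.3 kcal/mol to -1.0 kcal/mol, so the rule gives the direction rather than the size. For this step the rule yields -41.7 kcal/mol less 2.2 kcal/mol, that is -43.9 kcal/mol, where B3LYP-D3(BJ)/def2-TZVP gives -43.0 kcal/mol, a gap of 0.9 kcal/mol, inside the margin; if the 2.2 kcal/mol is left out, the gap comes to 1.3 kcal/mol.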